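Looking at the two structures, the forecaster thought at once of a dipole adding across a double bond. It reasoned that both new bonds would be made in a single transition state. The forecaster argued that two pi bonds would be traded for two sigma bonds, so the reaction should run strongly toward the product. From that it inferred that the transition state should lie on the reactant side, with the forming bonds still long.

Who is who, for my own later reading: partner A is `C=C[C:6]#[N+:2][O-:3]`, which bears N2, O3 and C6, and partner B is `[CH2:1]=[C:9](CC)C(=O)OC`, which bears C1 and C9. As drawn, C6 carries a vinyl group and sits at one end of the C6, N2, O3 chain, with O3 at the other end. C9 carries an ethyl group and an ester group, and C1 is the methylene end of the alkene. C6-C9 forms and O3-C1 forms, so a ring of five atoms closes, and C9 ends up with four carbon neighbours in `C=CC1=NOC[C@@]1(CC)C(=O)OC`.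

On the lengths, the forecaster reasoned that the ester group should pair the oxygen end with C1 and should push that bond along. It thought that C6 would have to approach a carbon already carrying two groups, and it expected this to stretch the carbon-carbon contact. The forecaster concluded that the same approach should raise the barrier above that of an alkene without the extra group. It assumed that the vinyl group in its s-trans arrangement would cost almost nothing.

Now the calculation, item by item. The optimised saddle point has C6-C9 at 2.24 Å at the transition state. Verdict for this contact: the forecast of 2.32 Å for C6-C9 was 0.08 Å too long, which counts as a hit. The other closing contact appears as O3-C1 at 2.18 Å. The forecast of 2.20 Å for O3-C1 was 0.02 Å too long, which counts as a hit. For reference, the finished ring has C6-C9 at 1.54 Å at the product end of the path and O3-C1 at 1.44 Å.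

How far along are the bonds at that point? A note on definitions: bond orders are Wiberg bond orders in the IAO basis and charges are IAO charges, at B3LYP-D3(BJ)/def2-SVP. Bond by bond, C6-C9 has made 29% of its change in bond order at the transition state, and O3-C1 has made 31% of its change in bond order. As a single figure, the two forming bonds have made 30% of their change in bond order on average. On the position of the saddle point along the path: the blind forecast that the transition state would be early holds: this is an early transition state.

How high is it? Convention for the energies: what follows is electronic energy at ωB97M-V/def2-TZVP on geometries from B3LYP-D3(BJ)/def2-SVP in the gas phase wherever nothing else is named, with each barrier counted from the separated molecules. The overall change comes out as a -47.4 kcal/mol reaction energy in electronic energy between the separate, relaxed molecules of the two sides at ωB97M-V/def2-TZVP//B3LYP-D3(BJ)/def2-SVP in the gas phase. For the climb, the calculation finds a barrier of 11.9 kcal/mol in electronic energy above the separated molecules at ωB97M-V/def2-TZVP//B3LYP-D3(BJ)/def2-SVP in the gas phase. Set against that number, the blind forecast of 15.0 kcal/mol for the barrier in electronic energy above the separated molecules at ωB97M-V/def2-TZVP//B3LYP-D3(BJ)/def2-SVP in the gas phase was 3.1 kcal/mol too high.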